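`COC(=O)[C:9](=[CH2:2])/[CH:7]=[CH:5]/COC/[CH:6]=[CH:4]/Cl`

The ester group sits on C9 and a chlorine atom sits on C4 in the step `COC(=O)[C:9](=[CH2:2])/[CH:7]=[CH:5]/COC/[CH:6]=[CH:4]/Cl>>COC(=O)[C:9]1=[CH:7][C@H:5]2COC[C@@H:6]2[C@@H:4](Cl)[CH2:2]1`. C9 is an inner carbon of a chain of four, C2, C9, C7 and C5, whose double bonds stand between C2 and C9 and between C7 and C5, joined by the single bond C9-C7. C2 is a methylene end, and C7 bears one hydrogen and no other group. C5 carries a methylene group, that group is bound to an oxygen atom, and a second methylene group leads from this oxygen to C6. C6 is doubly bonded to C4, so the chlorine stands on the outer end of this third double bond, the end that is remote from the tether. The reactant is one open chain and holds no ring.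

The product as drawn has C2 bound to C4 and C5 bound to C6. Two bonds form, C2-C4 and C5-C6. The carbon ring of the product counts six atoms: C9, C7, C5, C6, C4 and C2. A second ring shares the new bond C5-C6 and counts five atoms: C5, a methylene group, the oxygen, the other methylene group and C6. C9-C7 rises to a double bond, the one carbon-carbon double bond left in the product, so the ester group now stands on a ring carbon of that double bond. C2-C9, C7-C5 and C4-C6 drop to single bonds. C2 becomes a ring methylene group between C9 and C4, and C5, C6 and C4 are the three stereocentres as drawn. No atom leaves: the product is an isomer of the reactant.

No structure was relaxed in a solvent: each number there rests on single points at the gas-phase geometries and is set against the gas phase; energies are electronic, at B3LYP-D3(BJ)/def2-SVP, the barrier counted from the minimum at the reactant end of the path; 0.5 kcal/mol or less counts as about the same. The calculation finds for this closure a barrier of 22.3 kcal/mol in the gas phase. As drawn, the chlorine on C4 and the ester group on C9 keep their carbons from reactant to product. In the conductor-like model acetonitrile lowers the barrier by 2.2 kcal/mol and toluene lowers it by 1.1 kcal/mol. In SMD acetonitrile lowers the barrier by 2.5 kcal/mol and toluene lowers it by 1.1 kcal/mol. The conductor-like model and SMD lie within 0.5 kcal/mol of each other in the barrier, for each solvent. The charges are IAO charges. The labelled atoms as drawn are the six ring carbons C2, C4, C5, C6, C7 and C9: at them C2-C4 and C5-C6 form, C9-C7 rises to a double bond, and C2-C9, C7-C5 and C4-C6 drop to single bonds. Signs aside, the labelled atoms bear about as much charge at the transition state as at the reactant end of the path. In every 100 steps computed alike whose labelled atoms bear about as much charge, signs aside, at the transition state, acetonitrile in the conductor-like model lowers the barrier in 47, raises it in 18 and leaves it about the same in 35: this step belongs to the 47 with the lower barrier; in SMD acetonitrile lowers this step's barrier.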